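Read as drawn, the dipole `C/[CH:7]=[N+:3](/C)[O-:9]` has C7 bearing a methyl group and one hydrogen, double-bonded to the central N3, which carries a second methyl group and the positive formal charge; O9, bonded to N3, carries the negative one. The alkene `O=C1OC[CH:5]=[CH:8]1` belongs to a five-membered lactone ring. C8 is bonded to the carbonyl carbon of the ester group, and C5 is bonded to the ring methylene group that leads on to the ring oxygen. Each of these two alkene carbons bears one hydrogen.

The two ends of the dipole must bond to the two alkene carbons, so a new five-membered ring closes across the former C5-C8 bond. C7-N3 and C5-C8 each drop to a single bond. The fork has two layers. The first is which end goes where. Paths 3 and 4 form C7-C5 and O9-C8, as in `C/[CH:7]=[N+:3](/C)[O-:9].O=C1OC[CH:5]=[CH:8]1>>C[C@H:7]1[N:3](C)[O:9][C@@H:8]2C(=O)OC[C@H:5]12`. Paths 1 and 2 form C7-C8 and O9-C5, as in `C/[CH:7]=[N+:3](/C)[O-:9].O=C1OC[CH:5]=[CH:8]1>>C[C@H:7]1[N:3](C)[O:9][C@H:5]2COC(=O)[C@@H:8]12`. The second layer is a name: each pairing has one endo path and one exo path, with paths 3 and 1 endo and paths 4 and 2 exo.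

The forecaster reasoned that the ester group would polarize the alkene, with C5 as its electrophilic carbon. The forecaster thought that O9 would be the nucleophilic end of the dipole and C7 its electrophilic end. The forecaster argued that this match should pair O9 with C5 and C7 with C8, as paths 1 and 2 do. The forecaster reasoned that paths 3 and 4 would force O9 onto the enriched carbon C8, and that their barriers should be noticeably higher. The forecaster judged that the exo path would have the lower barrier within each pairing. The forecaster expected that the barriers would run in the sequence path 2, path 1, path 4, path 3.

Unless something else is named, barriers are counted from the separated molecules and given in electronic energy, in the gas phase, at ωB97M-V/def2-TZVP//B3LYP-D3(BJ)/def2-SVP. The blind forecast that the barriers would rise in the order path 2, path 1, path 4 and path 3 does not hold: in rising order of the barrier in electronic energy above the separated molecules at ωB97M-V/def2-TZVP//B3LYP-D3(BJ)/def2-SVP in the gas phase: path 2, 9.0 kcal/mol; path 1, 10.6 kcal/mol; path 3, 15.6 kcal/mol; path 4, 17.3 kcal/mol.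

The structures behind these barriers come next. By bond order is meant the Wiberg bond order in the IAO basis, at B3LYP-D3(BJ)/def2-SVP. The endo approach that joins C7 to C5 has C7-C5 at 2.03 Å and O9-C8 at 2.17 Å at the transition state of path 3, and the two forming bonds have made 41% of their change in bond order on average. The exo approach that joins C7 to C8 shows C7-C8 at 2.24 Å and O9-C5 at 1.96 Å at the transition state of path 2, and the two forming bonds have made 42% of their change in bond order on average. The endo path with those same new bonds comes to C7-C8 at 2.18 Å and O9-C5 at 1.97 Å at the transition state of path 1, and the two forming bonds have made 43% of their change in bond order on average. The exo approach that joins C7 to C5 has C7-C5 at 2.12 Å and O9-C8 at 2.11 Å at the transition state of path 4, and the two forming bonds have made 42% of their change in bond order on average.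

Now the two paths that join C7 to C8 can be set side by side: the barrier in electronic energy above the separated molecules at ωB97M-V/def2-TZVP//B3LYP-D3(BJ)/def2-SVP in the gas phase of path 2 lies 1.6 kcal/mol below that of path 1. Path 2 is favoured over path 1, of the paths computed. The same two paths appear once more in a second set of barriers, where the calculation has a barrier on path 2 of 3.8 kcal/mol in electronic energy above the separated molecules at B3LYP-D3(BJ)/def2-SVP in the gas phase. Beside it stands a barrier on path 1 of 4.9 kcal/mol in electronic energy above the separated molecules at B3LYP-D3(BJ)/def2-SVP in the gas phase. Turning to the paths that join C7 to C5, the barrier in electronic energy above the separated molecules at ωB97M-V/def2-TZVP//B3LYP-D3(BJ)/def2-SVP in the gas phase of path 3 lies 6.6 kcal/mol above that of path 2. For the exo path of that pairing, the barrier in electronic energy above the separated molecules at ωB97M-V/def2-TZVP//B3LYP-D3(BJ)/def2-SVP in the gas phase of path 2 lies 8.3 kcal/mol below that of path 4.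

Where on the path do these four structures stand? The transition state is central in all four paths. On the balance between the two new bonds, in rising order of the synchronicity at the transition state: path 3, 0.80; path 4, 0.88, and path 2, 0.91, and path 1, 0.92, about the same. For the endo approach that joins C7 to C5, C7-C5 is further along than O9-C8 at the transition state of path 3.

The bonds made along the four paths end in `C[C@@H]1[C@H]2COC(=O)[C@H]2ON1C`, `C[C@@H]1[C@@H]2C(=O)OC[C@@H]2ON1C`, `C[C@@H]1[C@H]2C(=O)OC[C@H]2ON1C` and `C[C@H]1[C@H]2COC(=O)[C@H]2ON1C`, taken in the sequence path 3, path 2, path 1, path 4. For these four products, in rising order of the reaction energy in electronic energy between the separate, relaxed molecules of the two sides at ωB97M-V/def2-TZVP//B3LYP-D3(BJ)/def2-SVP in the gas phase: path 2, -32.1 kcal/mol, and path 1, -31.8 kcal/mol, about the same; path 4, -27.0 kcal/mol; path 3, -25.1 kcal/mol. Does the reaction energy go along with the barrier here? Among the four paths, in four of the five pairs that differ in both, the lower barrier in electronic energy above the separated molecules at ωB97M-V/def2-TZVP//B3LYP-D3(BJ)/def2-SVP in the gas phase goes with the lower reaction energy between the separate, relaxed molecules of the two sides, in the other one with the higher; in one further pair the barrier differs though the reaction energy does not.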